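Start with what sits on the reacting atoms in the drawing `C/[N+:1]([CH2-:7])=[CH:6]\[C:8](C)=O.c1coc(C[C:5]#[CH:3])n1>>C[N:1]1[CH2:7][C:5](Cc2ncco2)=[CH:3][C@H:6]1[C:8](C)=O`. In `C/[N+:1]([CH2-:7])=[CH:6]\[C:8](C)=O` the nitrogen N1 carries a methyl group and is bonded to both C6 and C7. C6 bears one hydrogen and the acetyl group, whose carbonyl carbon is C8, while C7 is a bare methylene end with the formal negative charge on it. In `c1coc(C[C:5]#[CH:3])n1` the triple bond runs between C3 and C5. C3 carries only its hydrogen, and C5 carries a methylene arm that leads to the oxazole ring.

Two bonds form on each path, and the two ends of the triple bond can be paired with C6 and C7 in two ways. Each path name tells what C6 meets: C5 is the substituted carbon of the triple bond, and C3 is the unsubstituted one. On the substituted carbon at unsubstituted carbon path, C6-C3 and C7-C5 form, and the product is `C[C:8](=O)[C@@H:6]1[CH:3]=[C:5](Cc2ncco2)[CH2:7][N:1]1C`, with the oxazole arm on the ring carbon next to C7. On the substituted carbon at substituted carbon path, C6-C5 and C7-C3 form, and the product is `C[C:8](=O)[C@H:6]1[C:5](Cc2ncco2)=[CH:3][CH2:7][N:1]1C`, with the arm on the ring carbon next to C6. Each product holds a five-membered ring with one nitrogen in it.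

The forecaster reasoned that the acetyl group would pull electron density away from C6 and leave C7 as the nucleophilic end, which is probably mistaken, as the enolate-like C6 is the likelier nucleophilic end. It reasoned that the arm would make C5 slightly richer and leave the terminal C3 as the more electrophilic carbon, which is probably mistaken too, as an alkyl arm usually makes the terminal carbon the richer one. From these premises the forecaster expected that C7 would reach for C3 and that this electronic match would give the substituted carbon at substituted carbon path the lower barrier.

Unless something else is named, an energy here is an electronic energy at ωB97M-V/def2-TZVP on geometries from B3LYP-D3(BJ)/def2-SVP in the gas phase and a barrier is counted from the separated molecules. As to the two barriers, the blind forecast that the substituted carbon at substituted carbon path would have the lower barrier does not hold: the barrier in electronic energy above the separated molecules at ωB97M-V/def2-TZVP//B3LYP-D3(BJ)/def2-SVP in the gas phase on the substituted carbon at substituted carbon path, 3.2 kcal/mol, and that on the substituted carbon at unsubstituted carbon path, 3.5 kcal/mol, are about the same.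

What do the two transition states look like? By bond order is meant the Wiberg bond order in the IAO basis, at B3LYP-D3(BJ)/def2-SVP. Begin with C6 meeting C3, where the saddle point shows 2.45 Å for C6-C3 and 2.32 Å for C7-C5 at the transition state of the substituted carbon at unsubstituted carbon path. Measured by bond order, C6-C3 has covered 22% of the way to its product bond order, and C7-C5 has covered 27% of the way to its product bond order.

Now swap the ends of the triple bond, with C6 meeting C5: the saddle point has 2.55 Å for C6-C5 and 2.23 Å for C7-C3 at the transition state of the substituted carbon at substituted carbon path. By bond order again, C6-C5 has covered 20% of the way to its product bond order, and C7-C3 has covered 30% of the way to its product bond order.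

Set the two barriers side by side: the barrier in electronic energy above the separated molecules at ωB97M-V/def2-TZVP//B3LYP-D3(BJ)/def2-SVP in the gas phase of the substituted carbon at unsubstituted carbon path and that of the substituted carbon at substituted carbon path lie 0.3 kcal/mol apart, which counts as about the same. The substituted carbon at substituted carbon path and the substituted carbon at unsubstituted carbon path lie too close to name a winner.

How even is each saddle point in its two forming bonds? On the path that pairs C6 with C3, C7-C5 at the transition state of the substituted carbon at unsubstituted carbon path, 2.32 Å, is shorter than C6-C3, 2.45 Å, and C7-C5 and C6-C3 are about equally far along at the transition state of the substituted carbon at unsubstituted carbon path. On the path that pairs C6 with C5, C7-C3 at the transition state of the substituted carbon at substituted carbon path, 2.23 Å, is shorter than C6-C5, 2.55 Å. As for where these structures sit along the reaction, the transition state is early in both paths. The product side comes next: the reaction energy in electronic energy between the separate, relaxed molecules of the two sides at ωB97M-V/def2-TZVP//B3LYP-D3(BJ)/def2-SVP in the gas phase on the substituted carbon at substituted carbon path, -77.7 kcal/mol, and that on the substituted carbon at unsubstituted carbon path, -77.2 kcal/mol, are about the same. The method that built the geometries has its own pair of barriers: the barrier in electronic energy above the separated molecules at B3LYP-D3(BJ)/def2-SVP in the gas phase on the substituted carbon at substituted carbon path, -2.0 kcal/mol, is lower than that on the substituted carbon at unsubstituted carbon path, 0.3 kcal/mol.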